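I start with what is drawn: `C[Si](C)(C)/[CH:6]=[CH:9]/[CH2:8][SiH2:4]C>>C[Si](C)(C)[C@H:6]([SiH2:4]C)[CH:9]=[CH2:8]`. C6 carries the trimethylsilyl group and shares its double bond with C9. C8 is a methylene carbon next to C9, and it holds Si4. Si4 bears one methyl group and two hydrogens. That silicon is the atom on the move. Si4-C8 breaks. Si4-C6 forms. C8-C9 rises to a double bond. C9-C6 drops to a single bond. So C6 ends up holding both silicon groups, and C8 ends up as the methylene end of a vinyl group. As drawn, from left to right, this step is a 1,3-silyl shift of an allylsilane.

I take the saddle point and the minima on both sides as optimised at B3LYP-D3(BJ)/def2-SVP. Every other level I use is a single point on those geometries. Now my questions. How high is the barrier at each level? What separates the two ends of the step at each level? How far does each barrier stand from the one at the geometry's own level? The level is B3LYP-D3(BJ)/def2-SVP in the gas phase and the energies are given in electronic energy, unless something else is named; a barrier is counted from the reactant at its lowest located minimum.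

I begin with the geometry's own level. The calculation has a barrier in electronic energy above the reactant at its lowest located minimum at B3LYP-D3(BJ)/def2-SVP in the gas phase that comes to 47.7 kcal/mol. Now I take the single points one at a time. The first gives a barrier in electronic energy above the reactant at its lowest located minimum at B3LYP/6-31G(d)//B3LYP-D3(BJ)/def2-SVP in the gas phase that comes to 49.9 kcal/mol. Next comes a barrier in electronic energy above the reactant at its lowest located minimum at M06-2X/6-311+G(d,p)//B3LYP-D3(BJ)/def2-SVP in the gas phase that comes to 45.6 kcal/mol. The third single point brings a barrier in electronic energy above the reactant at its lowest located minimum at ωB97X-D/6-311+G(d,p)//B3LYP-D3(BJ)/def2-SVP in the gas phase that comes to 48.5 kcal/mol. The last gives a barrier in electronic energy above the reactant at its lowest located minimum at PBE0-D3(BJ)/def2-TZVP//B3LYP-D3(BJ)/def2-SVP in the gas phase that comes to 43.1 kcal/mol.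

Now the two ends of the step. Both structures hold the same two silicon groups, on different carbons in the reactant and on the same carbon in the product. I write down a -0.5 kcal/mol reaction energy in electronic energy between the reactant and the product, each at its lowest located minimum at B3LYP-D3(BJ)/def2-SVP in the gas phase. In the same order, I have a 3.1 kcal/mol reaction energy in electronic energy between the reactant and the product, each at its lowest located minimum at B3LYP/6-31G(d)//B3LYP-D3(BJ)/def2-SVP in the gas phase. Next I have a -1.1 kcal/mol reaction energy in electronic energy between the reactant and the product, each at its lowest located minimum at M06-2X/6-311+G(d,p)//B3LYP-D3(BJ)/def2-SVP in the gas phase. Then comes a -0.5 kcal/mol reaction energy in electronic energy between the reactant and the product, each at its lowest located minimum at ωB97X-D/6-311+G(d,p)//B3LYP-D3(BJ)/def2-SVP in the gas phase. The last entry is a -0.5 kcal/mol reaction energy in electronic energy between the reactant and the product, each at its lowest located minimum at PBE0-D3(BJ)/def2-TZVP//B3LYP-D3(BJ)/def2-SVP in the gas phase.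

Back to the saddle point, for the last question. I keep the same order of levels. Set against B3LYP-D3(BJ)/def2-SVP, B3LYP/6-31G(d)//B3LYP-D3(BJ)/def2-SVP raises the barrier, counted from the reactant at its lowest located minimum, by 2.2 kcal/mol, both in electronic energy in the gas phase. Next, set against B3LYP-D3(BJ)/def2-SVP, M06-2X/6-311+G(d,p)//B3LYP-D3(BJ)/def2-SVP lowers the barrier, counted from the reactant at its lowest located minimum, by 2.1 kcal/mol, both in electronic energy in the gas phase. Then, set against B3LYP-D3(BJ)/def2-SVP, ωB97X-D/6-311+G(d,p)//B3LYP-D3(BJ)/def2-SVP moves the barrier, counted from the reactant at its lowest located minimum, by 0.8 kcal/mol, which counts as about the same, both in electronic energy in the gas phase. Finally, set against B3LYP-D3(BJ)/def2-SVP, PBE0-D3(BJ)/def2-TZVP//B3LYP-D3(BJ)/def2-SVP lowers the barrier, counted from the reactant at its lowest located minimum, by 4.6 kcal/mol, both in electronic energy in the gas phase.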